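Question: for the cycloaddition `CO[C:2]1=[CH:3][CH:1]=[CH:6]C1.O=C[C:8](F)=[CH2:9]>>CO[C@@:2]12C[C@@H:6]([CH:1]=[CH:3]1)[C@@:8](F)(C=O)[CH2:9]2`, how high is the barrier, how long are the two new bonds at the saddle point, and where on the path does that saddle point lie?

The forecaster could see the drawn structures, the list of bonds that change, the level and the medium; no calculated number was in view. To fix the names, partner A is `CO[C:2]1=[CH:3][CH:1]=[CH:6]C1`, which bears C1, C2, C3 and C6, and partner B is `[CH2:9]=[C:8](F)C=O`, which bears C8 and C9. As drawn, C2 bears a methoxy group, C8 bears a fluorine and a formyl group, and C9 is a methylene end. C2-C9 forms and C6-C8 forms, C3-C1 rises to a double bond, and C2-C3, C1-C6 and C9-C8 each drop to a single bond. The reacting atoms form a ring of six atoms at the transition state, which is endo, with the formyl C=O s-cis to the reacting C9-C8 double bond.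

The forecaster reasoned that the methoxy group would push up the filled frontier orbital of the ring partner and put its largest coefficient on C6. It reasoned that the formyl group would pull down the empty orbital of the other partner and put the largest coefficient there on C9. This pairing of substituents should ease the addition. The forecaster argued that the bonds to be made join C2 to C9 and C6 to C8, and that this would fail to bring the two largest coefficients together. It expected the help from the substituents to be reduced in this way. On the lengths, the forecaster expected C2-C9 to be the shorter of the two, since C9 would carry the largest coefficient and is open. It expected C6-C8 to stay longer, since C8 would have the smaller coefficient and already bears two groups. The forecaster thought that a cyclic diene already held in shape and a dienophile with such groups should place the saddle point on the reactant side.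

Now the geometry. The optimised saddle point has C2-C9 measuring 2.05 Å at the transition state. The forecast of 2.20 Å for C2-C9 came out 0.15 Å too long, which counts as a hit. The second new bond comes out as C6-C8 measuring 2.33 Å. For this bond, the forecast of 2.32 Å for C6-C8 came out 0.01 Å too short, which counts as a hit. The vibration that carries the system across shows a single imaginary frequency of 488i cm-1.

The energies need a convention: the level is ωB97M-V/def2-TZVP//B3LYP-D3(BJ)/def2-SVP in the gas phase and the energies are given in electronic energy with zero-point energy, unless something else is named; a barrier is counted from the separated molecules. The calculation gives a barrier in electronic energy with zero-point energy above the separated molecules at ωB97M-V/def2-TZVP//B3LYP-D3(BJ)/def2-SVP in the gas phase that comes to 15.4 kcal/mol. The blind forecast of 15.0 kcal/mol for the barrier in electronic energy with zero-point energy above the separated molecules at ωB97M-V/def2-TZVP//B3LYP-D3(BJ)/def2-SVP in the gas phase came out 0.4 kcal/mol too low, which counts as a hit. On the far side lies a -25.0 kcal/mol reaction energy in electronic energy with zero-point energy between the separate, relaxed molecules of the two sides at ωB97M-V/def2-TZVP//B3LYP-D3(BJ)/def2-SVP in the gas phase.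

What remains is the place of the saddle point on the path, and for that by bond order is meant the Wiberg bond order in the IAO basis, by charge the IAO charge, at B3LYP-D3(BJ)/def2-SVP. By this measure, C2-C9 has covered 48% of the way to its product bond order at the transition state, and C6-C8 has covered 30% of the way to its product bond order. The two forming bonds have made 39% of their change in bond order on average. On the position, the blind forecast that the transition state would be early holds: the saddle point is early.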